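At first sight of `C[c:4]1[n:11][cH:1][cH:9][n:7][n:8]1.CC(C)(C)[CH:10]=[CH2:3]>>CC(C)(C)[C@H:10]1[C@:4]2(C)[N:11]=[CH:1][C@@H:9]([N:7]=[N:8]2)[CH2:3]1`, the ring carbon C4 between two nitrogens would look like the most electrophilic position of the azine. The step drawn here, read from left to right, is a Diels-Alder reaction of an azine with an alkene. Partner A is `C[c:4]1[n:11][cH:1][cH:9][n:7][n:8]1`, which bears C1, C4, N7, N8, C9 and N11, and partner B is `[CH2:3]=[CH:10]C(C)(C)C`, which bears C3 and C10. C4 carries the methyl group, C10 carries the tert-butyl group, and C3 is the methylene end of the alkene. Two bonds form, C4-C10 and C9-C3, and a bicyclic product closes with C4 and C9 as its bridgeheads. N8-N7 and N11-C1 each rise to a double bond, while C10-C3 drops to a single bond, as do C4-N8, N7-C9, C4-N11 and C1-C9.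

The forecaster reasoned that C3 would be the natural donor end, pushed up in electron density by the alkyl substituent. The forecaster concluded that the drawn pairing of C4 with C10 would be mismatched. The forecaster reasoned that the methyl group on C4 and the tert-butyl group on C10 would get in each other's way, so that the C4-C10 contact would have to stay long at the saddle point. The unencumbered C9-C3 contact was expected to be the shorter of the two. The forecaster argued that the mismatch would raise the barrier, and it reasoned that the weak nucleophilicity of an unactivated alkyl alkene should keep the climb from being easy. The forecaster judged that the stabilisation lost by the ring would be only partly repaid at the saddle point, and it concluded that the saddle point would lie midway along the path.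

The height of the climb is the first question. What follows is electronic energy at ωB97M-V/def2-TZVP on geometries from B3LYP-D3(BJ)/def2-SVP in the gas phase wherever nothing else is named, with each barrier counted from the complex of the two partners. The saddle point is a true one, with a single imaginary frequency of 525i cm-1. A first figure for the climb is a barrier of 21.7 kcal/mol in electronic energy above the separated molecules at B3LYP-D3(BJ)/def2-SVP in the gas phase. The second figure is a barrier of 31.1 kcal/mol in electronic energy above the complex of the two partners at ωB97M-V/def2-TZVP//B3LYP-D3(BJ)/def2-SVP in the gas phase. The blind forecast of 28.0 kcal/mol for the barrier in electronic energy above the complex of the two partners at ωB97M-V/def2-TZVP//B3LYP-D3(BJ)/def2-SVP in the gas phase came out 3.1 kcal/mol too low. The path ends at a reaction energy of -9.1 kcal/mol in electronic energy between the minima at the two ends of the path at ωB97M-V/def2-TZVP//B3LYP-D3(BJ)/def2-SVP in the gas phase.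

Part of the cost of reaching the saddle point lies in the shapes of the two molecules: the electronic distortion energy of partner A at B3LYP-D3(BJ)/def2-SVP in the gas phase, 24.9 kcal/mol, is larger than that of partner B, 18.0 kcal/mol. Beside these stands an electronic interaction energy of -21.1 kcal/mol between the two distorted partners at the transition state at B3LYP-D3(BJ)/def2-SVP in the gas phase. For the frontier orbitals of the pair, the gap from the HOMO of partner A to the LUMO of partner B at B3LYP-D3(BJ)/def2-SVP, 6.8 eV, is larger than the gap from the HOMO of partner B to the LUMO of partner A at B3LYP-D3(BJ)/def2-SVP, 4.9 eV.

The forming bonds come next. The optimised saddle point has C9-C3 measuring 2.01 Å at the transition state. The forecast of 2.15 Å for C9-C3 came out 0.14 Å too long, which counts as a hit. The same structure has C4-C10 measuring 2.31 Å. The forecast of 2.55 Å for C4-C10 came out 0.24 Å too long. The bicyclic product has C4-C10 measuring 1.59 Å at the product end of the path and C9-C3 measuring 1.55 Å.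

How far the bonding has come needs a measure of its own. By bond order is meant the Wiberg bond order in the IAO basis, by charge the IAO charge, at B3LYP-D3(BJ)/def2-SVP. The saddle point carries a C9-C3 bond order of 0.48 at the transition state and a C4-C10 bond order of 0.34. In the ring the calculation has an N8-N7 bond order of 1.61 and an N11-C1 bond order of 1.65. C9-C3 stands at 50% of its change in bond order, and C4-C10 stands at 37% of its change in bond order. The two forming bonds have made 43% of their change in bond order on average, with a synchronicity of 0.85 at the transition state. Along the path the bonds change in one stage. As to where the saddle point lies on that path, the blind forecast that the transition state would be central holds: this is a central transition state.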